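Look at the drawings first, and ask which groups sit on the reacting atoms. `c1coc(/[CH:2]=[CH:8]/[CH:5]=[CH2:3])c1` carries a 2-furyl group on C2, and `COC/[CH:2]=[CH:8]/[CH:5]=[CH2:3]` carries a methoxymethyl group there. Their partner in both reactions is `C1COC([CH:7]=[O:9])O1`, where C7 is doubly bonded to O9 and bears a five-membered ring with two oxygen atoms. C3-C7 forms and C2-O9 forms, closing a ring of six atoms with C5 and C8. C5-C8 rises to a double bond, and C2-C8, C3-C5 and C7-O9 drop to single bonds. What has been changed? One group only, and it stands on C2, an atom that gains a bond.

What would you expect from the structures alone? The forecaster reasoned that C2 would carry positive character at the saddle point. It reasoned that a group on C2 able to delocalize that character should lower the barrier. The forecaster expected the 2-furyl ring to do this through conjugation with the diene. The forecaster expected the methoxymethyl group to give no such conjugative help. The forecaster concluded that the 2-furyl member would have the lower barrier, and that a definite gap would separate the two.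

Unless something else is named, barriers are counted from the separated molecules and given in electronic energy, in the gas phase, at ωB97M-V/def2-TZVP//B3LYP-D3(BJ)/def2-SVP. The blind forecast that the 2-furyl member would have the lower barrier does not hold: the barrier in electronic energy above the separated molecules at ωB97M-V/def2-TZVP//B3LYP-D3(BJ)/def2-SVP in the gas phase for the 2-furyl member, 17.0 kcal/mol, is higher than that for the methoxymethyl member, 15.6 kcal/mol. As for the size of the gap, the blind forecast of 2.5 kcal/mol for the gap by which the 2-furyl member would lie below the other, both barriers taken in electronic energy above the separated molecules at ωB97M-V/def2-TZVP//B3LYP-D3(BJ)/def2-SVP in the gas phase, came out 3.9 kcal/mol too large. Side by side, the barrier in electronic energy above the separated molecules at ωB97M-V/def2-TZVP//B3LYP-D3(BJ)/def2-SVP in the gas phase of the methoxymethyl member lies 1.4 kcal/mol below that of the 2-furyl member.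

Now look at each transition state. By bond order is meant the Wiberg bond order in the IAO basis, by charge the IAO charge, at B3LYP-D3(BJ)/def2-SVP. Which bond do you ask about? C2-O9 is the one on the changed atom, and you set it against C3-C7. At the transition state of the 2-furyl member, C3-C7 is further along than C2-O9, and at the transition state of the methoxymethyl member, C3-C7 is further along than C2-O9. For the path as a whole, the transition state is early in both members, and the two members are about the same in the mean share of their change in bond order that the two forming bonds have made, the charge on C3 and the charge on C7, all at the transition state.

What charge sits on the two atoms of C2-O9? The charge on C2 at the transition state of the 2-furyl member, -0.04 e, is more negative than that at the transition state of the methoxymethyl member, 0.00 e, and the charge on O9 at the transition state of the 2-furyl member, -0.52 e, is more negative than that at the transition state of the methoxymethyl member, -0.49 e. How evenly do the two forming bonds change? Here the synchronicity at the transition state of the 2-furyl member, 0.57, is smaller than that at the transition state of the methoxymethyl member, 0.74.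

Where does each step end? In the calculation, the reaction energy in electronic energy between the separate, relaxed molecules of the two sides at ωB97M-V/def2-TZVP//B3LYP-D3(BJ)/def2-SVP in the gas phase for the methoxymethyl member, -33.7 kcal/mol, is lower than that for the 2-furyl member, -27.7 kcal/mol.

Finally, put this beside the first pair of barriers: the barrier in electronic energy above the separated molecules at B3LYP-D3(BJ)/def2-SVP in the gas phase for the methoxymethyl member, 8.8 kcal/mol, is lower than that for the 2-furyl member, 10.6 kcal/mol.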